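Bonds to make and break in `COC(OC)/[CH:1]=[CH:2]/[CH2:6][SiH2:5]C>>COC(OC)[C@@H:1]([CH:2]=[CH2:6])[SiH2:5]C`: Si5-C1 forms and Si5-C6 breaks, which carries silicon from one end of the carbon chain C6, C2, C1 to the other. The double bond shifts along the same chain: C2-C1 drops to a single bond and C6-C2 rises to a double bond.

The reactant, for my own reference, is an open-chain silane. Si5 carries one methyl group and two hydrogens, and its fourth bond goes to C6, a methylene carbon. C6 is joined to C2, and C2 is double-bonded to C1. Each of these two alkene carbons has one hydrogen, and the double bond is drawn trans. C1 also carries a carbon with one hydrogen and two methoxy groups, a dimethyl acetal carbon, which puts that group directly on the atom silicon has to reach.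

What is new in the product: C1 is a stereocentre, drawn as a single configuration, and bears Si5, a hydrogen, the acetal carbon and C2, while C6 is now a terminal methylene.

A card (the numbers of one class's reactions, counted together) of this reaction's class rests on 51 reactions that we have computed ourselves; each is, as drawn, a 1,3-silyl shift of an allylsilane; they all start from an allylsilane with an (E) group at position 3 and one methyl group and two hydrogens on silicon. The level is ωB97M-V/def2-TZVP//B3LYP-D3(BJ)/def2-SVP in the gas phase, the energies are electronic, and a barrier counts from the minimum at the reactant end of the path. The barriers on the card centre on a median of 47.5 kcal/mol and, for eight of ten, stay between 43.3 kcal/mol and 50.6 kcal/mol. With each member left out in turn, the median of the others misses its barrier by 2.5 kcal/mol on the mean and comes within two kcal/mol for 53% of them. Estimated from the other members alone, this reaction's barrier is 47.4 kcal/mol. Computed for this reaction itself, the barrier is 48.4 kcal/mol. Of the card's barriers eight in ten fill a range, and this one lies inside it. The estimate missed by 1.0 kcal/mol, too low; that is smaller than the card's mean error of 2.5 kcal/mol. At the saddle point, the card has Si5-C1 between 2.32 Å and 2.39 Å in eight of ten reactions and estimates 2.36 Å; calculated: 2.34 Å; the card has Si5-C6 between 2.34 Å and 2.46 Å in eight of ten reactions and estimates 2.42 Å; calculated: 2.35 Å.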